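`[CH:2]#[N+:8][O-:4].CO[C:6]1=[CH:3]CCCC1=O`

Notes to self on one swapped group. Read the drawings first. Both reactions use the same small partner, `[CH:2]#[N+:8][O-:4]`, with C2 at its carbon end, N8 in the middle and O4 at its oxygen end. The other partner is a six-membered ring ketone with a C6-C3 double bond: `CO[C:6]1=[CH:3]CCCC1=O` for the methoxy member, `C[C:6]1=[CH:3]CCCC1=O` for the methyl member. C6 sits right beside the carbonyl carbon and carries the group that varies; C3 carries one hydrogen and is joined to a ring methylene. Two bonds form, C2-C6 and O4-C3, while C6-C3 drops to a single bond and C2-N8 drops from a triple to a double bond. The varied group stands on an atom that gains a bond. The products, `CO[C@@:6]12[CH:2]=[N:8][O:4][C@@H:3]1CCCC2=O` and `C[C@@:6]12[CH:2]=[N:8][O:4][C@@H:3]1CCCC2=O`, each have a new five-membered ring of C2, C6, C3, O4 and N8 fused to the six-membered one.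

What would one expect from the structures alone? The forecaster reasoned, mistakenly, that the methoxy oxygen would feed its lone pair through the double bond into the carbonyl; with both groups on C6, the lone pair can reach C3 but not the carbonyl. It reasoned that this supposed conjugation into the carbonyl would have to be given up with the double bond. The forecaster argued that the methoxy group would also push electron density onto C3 and set up a polarity mismatch with O4 closing there. A methyl group would leave the enone an ordinary electron-poor dipolarophile with nothing of the kind to undo. The forecaster concluded that the methyl member would reach its transition state more easily, and it guessed a figure for the gap.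

Energies are given in electronic energy at ωB97M-V/def2-TZVP//B3LYP-D3(BJ)/def2-SVP in the gas phase, unless something else is named, and a barrier is counted from the separated molecules. For the direction, the blind forecast that the methyl member would have the lower barrier holds: the barrier in electronic energy above the separated molecules at ωB97M-V/def2-TZVP//B3LYP-D3(BJ)/def2-SVP in the gas phase for the methoxy member, 17.3 kcal/mol, is higher than that for the methyl member, 13.4 kcal/mol. The blind forecast of 2.0 kcal/mol for the gap by which the methyl member would lie below the other, both barriers taken in electronic energy above the separated molecules at ωB97M-V/def2-TZVP//B3LYP-D3(BJ)/def2-SVP in the gas phase, came out 1.9 kcal/mol too small, which counts as a hit.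

With methoxy in place of methyl on C6, the barrier in electronic energy above the separated molecules at ωB97M-V/def2-TZVP//B3LYP-D3(BJ)/def2-SVP in the gas phase of the methoxy member lies 3.9 kcal/mol above that of the methyl member. Next, the same two barriers once more: the barrier in electronic energy above the separated molecules at B3LYP-D3(BJ)/def2-SVP in the gas phase for the methyl member, 9.5 kcal/mol, is lower than that for the methoxy member, 13.2 kcal/mol. At the product end of the step, the reaction energy in electronic energy between the separate, relaxed molecules of the two sides at ωB97M-V/def2-TZVP//B3LYP-D3(BJ)/def2-SVP in the gas phase for the methoxy member, -41.4 kcal/mol, is higher than that for the methyl member, -43.8 kcal/mol.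

Now each transition state. By bond order is meant the Wiberg bond order in the IAO basis, by charge the IAO charge, at B3LYP-D3(BJ)/def2-SVP. The transition state is early in both members. On the two new bonds and on the atoms C2 and O4, the two members are about the same in the share of its change in bond order that C2-C6 has made, the share of its change in bond order that O4-C3 has made, the charge on C2 and the charge on O4, all at the transition state. That leaves C6, the carbon with the group: the charge on C6 at the transition state of the methoxy member, 0.13 e, is more positive than that at the transition state of the methyl member, -0.06 e. At the other end of the old double bond, the charge on C3 at the transition state of the methyl member, -0.07 e, is more positive than that at the transition state of the methoxy member, -0.12 e.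

Does the charge on C3 at the transition state go along with the barrier?

In this pair the lower barrier in electronic energy above the separated molecules at ωB97M-V/def2-TZVP//B3LYP-D3(BJ)/def2-SVP in the gas phase goes with the less negative charge on C3 at the transition state.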